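How high is the barrier of `CC[N+:2](=[CH2:4])[O-:3].CC[C:7](C)=[CH2:9]>>CC[N:2]1[CH2:4][C@@:7](C)(CC)[CH2:9][O:3]1`, and how much does that number depend on the level of theory?

Let us start with the bonds, because they tell us what the step has to do. Two bonds form: C4-C7 and O3-C9. Look at where those atoms sit. In `[CH2:4]=[N+:2]([O-:3])CC`, C4 is a methylene end, double-bonded to N2, and N2 also carries the ethyl group and O3. N2 bears a formal plus charge and O3 a formal minus charge. In `[CH2:9]=[C:7](C)CC`, C7 carries a methyl group and an ethyl group, and C9 is the methylene end of the double bond. C4-N2 drops to a single bond, and C7-C9 drops to a single bond. Following the new connections round gives `CC[N:2]1[CH2:4][C@@:7](C)(CC)[CH2:9][O:3]1`, whose five-membered ring runs N2, C4, C7, C9, O3. Its formal charges are gone, and C7 now has four carbon neighbours.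

As drawn, from left to right, this step is a 1,3-dipolar cycloaddition of a nitrone to an alkene.

The saddle point and the minima on both sides were optimised at B3LYP-D3(BJ)/def2-SVP. At that saddle point the reacting atoms form a ring of five atoms, and the transition state is the endo one. Every other level we meet is a single point on those geometries. Two questions are open now. How high is the barrier at the geometry's own level? And how large is the shift at each other level?

What follows is electronic energy at B3LYP-D3(BJ)/def2-SVP in the gas phase, with each barrier counted from the separated molecules, wherever nothing else is named. Here the calculation gives an 11.5 kcal/mol barrier at B3LYP-D3(BJ)/def2-SVP in the gas phase, in electronic energy, above the separated molecules. Over the whole step it finds a reaction energy of -26.9 kcal/mol at B3LYP-D3(BJ)/def2-SVP in the gas phase, in electronic energy, between the separate, relaxed molecules of the two sides.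

Take the other levels in turn, beginning with the one that keeps the same functional name. On the same geometries the calculation yields a 19.1 kcal/mol barrier at B3LYP/6-31G(d)//B3LYP-D3(BJ)/def2-SVP in the gas phase, in electronic energy, above the separated molecules. For the two sides of the reaction it yields a reaction energy of -21.4 kcal/mol at B3LYP/6-31G(d)//B3LYP-D3(BJ)/def2-SVP in the gas phase, in electronic energy, between the separate, relaxed molecules of the two sides. Now for the shift: going from B3LYP-D3(BJ)/def2-SVP to B3LYP/6-31G(d)//B3LYP-D3(BJ)/def2-SVP, in electronic energy in the gas phase, raises the barrier, counted from the separated molecules, by 7.6 kcal/mol.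

Then come the two levels that share one basis set. On those geometries the first of them comes out with a 14.8 kcal/mol barrier at PBE0-D3(BJ)/def2-TZVP//B3LYP-D3(BJ)/def2-SVP in the gas phase, in electronic energy, above the separated molecules. Between the two sides it has a reaction energy of -28.7 kcal/mol at PBE0-D3(BJ)/def2-TZVP//B3LYP-D3(BJ)/def2-SVP in the gas phase, in electronic energy, between the separate, relaxed molecules of the two sides. Going from B3LYP-D3(BJ)/def2-SVP to PBE0-D3(BJ)/def2-TZVP//B3LYP-D3(BJ)/def2-SVP, in electronic energy in the gas phase, raises the barrier, counted from the separated molecules, by 3.3 kcal/mol.

The computed result for the second, on the same geometries, is an 18.1 kcal/mol barrier at M06-2X/def2-TZVP//B3LYP-D3(BJ)/def2-SVP in the gas phase, in electronic energy, above the separated molecules. For the two sides there is a reaction energy of -29.2 kcal/mol at M06-2X/def2-TZVP//B3LYP-D3(BJ)/def2-SVP in the gas phase, in electronic energy, between the separate, relaxed molecules of the two sides. Going from B3LYP-D3(BJ)/def2-SVP to M06-2X/def2-TZVP//B3LYP-D3(BJ)/def2-SVP, in electronic energy in the gas phase, raises the barrier, counted from the separated molecules, by 6.6 kcal/mol.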